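The two partners are `C/[CH:8]=[C:4](/C)N` and `[NH2:9][N:1]=[CH2:7]`. In the first, C4 bears an amino group and a methyl group and is doubly bonded to C8, which carries a methyl group and one hydrogen. In the second, the methylene carbon C7 is doubly bonded to N1, and N1 is singly bonded to N9, the nitrogen that carries H9. The product `[H]/[N:9]=[N:1]/[CH2:7][C:4](C)(N)[CH2:8]C` shows what has to happen. C4-C7 forms. C8-H9 forms. N9-H9 breaks. C4-C8 drops to a single bond, C7-N1 drops to a single bond, and N9-N1 rises to a double bond. The reacting atoms C4, C8, H9, N9, N1 and C7 form a ring of six atoms at the transition state.

The forecaster reasoned that such a cyclic transfer of a hydrogen between two unsaturated partners would pass through one cyclic transition state with no intermediate. It thought that the amino group on C4 would make C8 the nucleophilic end of the double bond and thereby the natural acceptor of H9. The forecaster argued that C7 would itself receive electron density from N9, so that the pairing of the two carbons would be weakly polarised and the path should run in one stage. On the sequence, the forecaster pictured C7 moving toward C4 to set up the ring, and it expected H9 to move only once the heavy atoms were in place. C4-C7 should therefore change before N9-H9. The forecaster judged that a favourable reaction energy would pull the transition state toward the reactant side, but it reasoned that the heavy atoms would have to come close, so that the transition state should be central. For two neutral partners lacking strong activation, the barrier was expected to be of the size usual for unactivated transfers of this kind.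

Two conventions come before the numbers. For the energies, the level is B3LYP-D3(BJ)/def2-SVP in the gas phase and the energies are given in electronic energy, unless something else is named; a barrier is counted from the complex of the two partners. For the bonds, by bond order is meant the Wiberg bond order in the IAO basis, by charge the IAO charge.

The place to look on the path is its top, where H9 stands between N9 and C8 and where C7 faces C4: at 32% of the stretch of the path in which the bonds change the electronic energy at B3LYP-D3(BJ)/def2-SVP in the gas phase is 30.8 kcal/mol above the complex of the two partners, with C8-H9 at 1.27 Å (bond order 0.55), C4-C7 at 2.42 Å (0.25), N9-H9 at 1.43 Å (0.36). Regarding the position of this saddle point, the blind forecast that the transition state would be central holds: judged by how far the bond changes have come, the transition state is central. The climb comes out in the calculation as a barrier in electronic energy above the complex of the two partners at B3LYP-D3(BJ)/def2-SVP in the gas phase that comes to 30.8 kcal/mol. A single-point energy on the same geometries yields a barrier in electronic energy above the complex of the two partners at ωB97M-V/def2-TZVP//B3LYP-D3(BJ)/def2-SVP in the gas phase that comes to 35.8 kcal/mol. As to the height, the blind forecast of 31.0 kcal/mol for the barrier in electronic energy above the complex of the two partners at B3LYP-D3(BJ)/def2-SVP in the gas phase lies 0.2 kcal/mol over the calculated value and counts as a hit.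

What remains to be followed beyond the top is the distance between the two carbons and the whereabouts of H9. On the product side, at 76% of the stretch of the path in which the bonds change the electronic energy at B3LYP-D3(BJ)/def2-SVP in the gas phase is 15.8 kcal/mol above the complex of the two partners, with C8-H9 at 1.10 Å (bond order 0.87), C4-C7 at 1.94 Å (0.71), N9-H9 at 1.91 Å (0.07). The blind forecast that the path would run in one stage holds: the path runs in one stage. Turning to the sequence of the two bonds: the forecast that C4-C7 would change before N9-H9 along the path has the numbers leaning against it: they put N9-H9 ahead, though not by enough on every measure for a firm call.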